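`C[C:2]([CH:5]=[CH2:6])=[CH2:4].N#C[C:3]#[CH:7]>>C[C:2]1=[CH:5][CH2:6][C:3](C#N)=[CH:7][CH2:4]1`

`c1ccc([C:2]([CH:5]=[CH2:6])=[CH2:4])cc1.N#C[C:3]#[CH:7]>>N#C[C:3]1=[CH:7][CH2:4][C:2](c2ccccc2)=[CH:5][CH2:6]1`

As drawn, from left to right, either reaction is a Diels-Alder reaction with an alkyne as the dienophile.

The methyl member and the phenyl member differ at one place: the group on C2 of the diene is a methyl group in the methyl member and a phenyl ring in the phenyl member. The diene of the methyl member is isoprene. In each member, the diene has two double bonds, C2-C4 and C5-C6, joined through the single bond C2-C5. The partner in both members is cyanoacetylene, an alkyne whose C7 carries a hydrogen and whose C3 carries the cyano group. Two bonds form in each reaction: C6-C3 and C4-C7. No bond breaks outright. C2-C4 and C5-C6 each drop to a single bond, and C2-C5 rises to a double bond. C3-C7, a triple bond in the alkyne, ends as a double bond. The changed group stands on C2, an atom that takes part in neither new bond and sits next to C4, which does. Each product is a six-membered ring running C2, C5, C6, C3, C7, C4, with double bonds at C2-C5 and C3-C7. The cyano group on C3 stands opposite the methyl or phenyl group on C2.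

Either member's barrier starts from the separated molecules; a gap is called only where it is larger than 1.0 kcal/mol; the barriers are given in electronic energy, all of them at B3LYP-D3(BJ)/def2-SVP; no structure is optimised anew in the solvent model: the geometries are the gas-phase ones.

In the gas phase the calculation gives 13.3 kcal/mol for the methyl member and 10.9 kcal/mol for the phenyl member: the phenyl member has the lower barrier, by 2.4 kcal/mol.

The methyl member's barrier stands at 12.3 kcal/mol and the phenyl member's at 9.5 kcal/mol in a conductor-like polarizable continuum model of acetonitrile, a gap of 2.8 kcal/mol with the phenyl member as the lower.

With the change of medium the methyl member's barrier moves by -1.0 kcal/mol and the phenyl member's by -1.4 kcal/mol; the gap, the phenyl member's barrier less the methyl member's, goes from -2.4 kcal/mol to -2.8 kcal/mol: a move of 0.4 kcal/mol.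

Among 195 counted pairs that 214 reactions of the class form, a barrier's move has a median size of 0.7 kcal/mol, a gap's move one of 0.5 kcal/mol, and eight of ten gaps move by no more than 0.9 kcal/mol; 122 of the pairs have a gap that is called in the gas phase: in the conductor-like model of acetonitrile the order is kept in 108 of these, turned round in none and too close to call in 14; the class's count takes in this pair too.

Should a further pair of this class come up, the gap in the gas phase carries over to the conductor-like model of acetonitrile as it is, within 0.9 kcal/mol in eight cases of ten; a single barrier moves further, though by less than twice as much: 0.7 kcal/mol in the median against 0.5 kcal/mol; the 0.9 kcal/mol comes from the spread of the gaps' moves and says nothing of the error of the continuum model.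

For this pair the gap's move is 0.4 kcal/mol: within the 0.9 kcal/mol that covers eight cases of ten; and the order stands: the lower barrier is the phenyl member's in the gas phase and in the conductor-like model of acetonitrile.

How often such an estimate holds was counted on some computed cases of the class; for further cases it may hold less often.

With the geometries unchanged, a better level, ωB97M-V/def2-TZVP, gives gas-phase barriers of 19.9 kcal/mol for the methyl member and 18.5 kcal/mol for the phenyl member.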